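Bonds to make and break, by atom label: `C[C:2]#[N+:4][S-:7].C1C[C:3](=[O:6])C1>>C[C:2]1=[N:4][S:7][O:6][C:3]12CCC2`. The step drawn here, read from left to right, is a 1,3-dipolar cycloaddition of a nitrile sulfide to a carbonyl group. This way round is one of two ways in which these two partners could add; calculation alone does not settle which way such partners take in an experiment.

Two bonds form: C2-C3 joins the nitrile carbon to the carbonyl carbon, and S7-O6 joins the sulfur end to the carbonyl oxygen. Every pair of atoms bonded on the left stays bonded on the right. The drawing changes at two further bonds: C2-N4 is triple in the reactant and double in the product, and C3-O6 drops to a single bond. One reactant is a nitrile sulfide, with a methyl group on C2, a formal plus charge on N4 and a formal minus charge on S7. The other is cyclobutanone, a ketone in a four-membered ring, with C3 as its carbonyl carbon and O6 as its oxygen. The product is one neutral molecule with no formal charges. C2, N4, S7, O6 and C3 make up its five-membered ring, and C3 is the spiro centre it shares with the four-membered ring.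

The geometries, the harmonic frequencies and the energies all come from one level, B3LYP-D3(BJ)/def2-SVP in the gas phase; throughout this class two molecules become one; the two reaction energies told here are taken between the separate, relaxed molecules of the two sides, as the product side's energy less the reactant side's. For this step the calculation gives a reaction energy of -12.5 kcal/mol in electronic energy and of -8.7 kcal/mol with zero-point energy: its correction is +3.8 kcal/mol. Zero-point energy is what vibrations hold even at absolute zero; one molecule made from two has more vibrations than the two had together. Over 22,029 computed steps of every class in which two molecules become one (up to 28 non-hydrogen atoms), the correction has a median of +4.5 kcal/mol, and four in five lie between +3.4 kcal/mol and +5.6 kcal/mol; for a step whose class is not counted, that gives: electronic reaction energy plus 4.5 kcal/mol, margin 1.1 kcal/mol. That margin comes from the classes counted, most of them cycloadditions, and holds less often outside them. Set apart as this class, 63 counted steps show a median correction of +3.7 kcal/mol, with +3.1 kcal/mol to +4.6 kcal/mol for four in five; this step lies inside that range. Knowing the class sharpens the estimate: add 3.7 kcal/mol to the electronic reaction energy of a further step to reach the one with zero-point energy, margin 0.9 kcal/mol (how far that range reaches from its median); the margins told here describe the correction's spread, not the reaction energy's accuracy. For this step the coarser estimate is -8.0 kcal/mol, the computed value -8.7 kcal/mol: 0.7 kcal/mol away, inside the coarser rule's margin of 1.1 kcal/mol. Worked with the class's median, -12.5 kcal/mol plus 3.7 kcal/mol comes to -8.8 kcal/mol, 0.1 kcal/mol from the computed -8.7 kcal/mol, inside the class's margin of 0.9 kcal/mol; the nearer estimate is the class's. B3LYP-D3(BJ)/def2-SVP puts this step's electronic reaction energy too high: on the same geometries ωB97M-V/def2-TZVP gives -22.4 kcal/mol.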